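How do I read this step from its structures, and how far is its barrier corrected?

Start with the drawing, where a five-membered ring carries an ethoxy group and a chlorine beside two carbonyl groups: `CCO[C:6]1=[C:3](Cl)[C:5](=[O:9])[C:2](=[O:7])[O:4]1>>CCO[C:6]([C:3](Cl)=[C:5]=[O:9])=[O:4].[C-:2]#[O+:7]`. The step drawn here, read from left to right, is a loss of carbon monoxide from a furan-2,3-dione to an alpha-oxoketene.

In the reactant the ring runs O4, C2, C5, C3, C6. C2 is a carbonyl carbon: it holds O7 and is bonded to the ring oxygen O4 and to C5. C5 bears the ketone oxygen O9 and is bonded to C3, which bears the chlorine. C6 bears the ethoxy group and is drawn with a double bond to C3. Two bonds break, both at C2: O4-C2 and C2-C5. C2 and O7 leave as carbon monoxide, drawn with a triple bond between them. In the open-chain product, O4-C6 rises to a double bond, and C6 is now an ester carbon. C3-C6 drops to a single bond, and C5-C3 rises to a double bond. C3 now bears the ester group, and C5 is the ketene carbon between C3 and O9.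

B3LYP-D3(BJ)/def2-SVP, gas phase, for energies, geometries and harmonic frequencies alike; in this class one molecule passes through the saddle point, and both barriers count from the reactant at its lowest located minimum. The zero-point energy is the vibrational energy left at absolute zero; the saddle point's share less the starting point's is added to the electronic barrier. In electronic energy the barrier is 20.8 kcal/mol, with zero-point energy 18.3 kcal/mol: this step's correction comes to -2.5 kcal/mol. 337 steps of the class are counted: their median correction is -2.8 kcal/mol, and four of five run from -3.0 kcal/mol to -2.6 kcal/mol; this step's correction lies over that range. On a further step of the class take 2.8 kcal/mol off the electronic barrier and keep a margin of 0.2 kcal/mol: that held in at least four of five counted steps. Tried on this step: 20.8 kcal/mol with 2.8 kcal/mol taken off comes to 18.0 kcal/mol; the calculation gives 18.3 kcal/mol: 0.3 kcal/mol off, outside the margin.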